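`C1CC1/[CH:1]=[CH:4]/[CH:7]=[CH2:3].N#C[C:8]#[C:6]C#N`

What correction do I apply to this step's reaction energy, and what margin do I keep on a further step?

Let us start with the ring of six atoms in which the bonds change. It holds C1, C4, C7 and C3 from one molecule and C6 and C8 from the other, and the step as drawn is `C1CC1/[CH:1]=[CH:4]/[CH:7]=[CH2:3].N#C[C:8]#[C:6]C#N>>N#C[C:8]1=[C:6](C#N)[C@H:1](C2CC2)[CH:4]=[CH:7][CH2:3]1`. As drawn, from left to right, this step is a Diels-Alder reaction with an alkyne as the dienophile.

The diene `[CH2:3]=[CH:7]/[CH:4]=[CH:1]/C1CC1` is an open chain of four carbons, with double bonds between C1 and C4 and between C7 and C3. The alkyne `N#C[C:8]#[C:6]C#N`, dicyanoacetylene, has its triple bond between C8 and C6. The product `N#CC1=C(C#N)[C@H](C2CC2)C=CC1` is a single molecule, a six-membered ring with two carbon-carbon double bonds.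

Two bonds form, C3-C8 and C1-C6, and they join the two molecules. No pair of bonded atoms comes apart. C7-C4 rises to a double bond, while C3-C7 and C4-C1 each drop to a single bond. C8-C6, triple in the alkyne, is a double bond in the product.

C1 carries a cyclopropyl group and one hydrogen, and the product is drawn with one definite configuration at that carbon. C3 carries only hydrogens, and it is a ring methylene in the product. C6 and C8 each carry a cyano group.

Throughout this class two molecules become one; the geometries, the harmonic frequencies and the energies all come from one level, B3LYP-D3(BJ)/def2-SVP in the gas phase; for both reaction energies the reactant side's energy is taken off the product side's: a difference between the separate, relaxed molecules of the two sides; 298.15 K, every species an ideal gas at 1 atm. The correction of this step is +16.6 kcal/mol: its reaction energy is -64.7 kcal/mol in electronic energy and -48.1 kcal/mol in free energy. Two molecules end as one, so free motion has turned into vibration: the entropy term alone comes to +13.4 kcal/mol; zero-point energy and thermal enthalpy make up the other +3.2 kcal/mol of the correction. Class aside, over 22,021 computed steps in which two molecules become one, none larger than 28 non-hydrogen atoms, around a median of +18.1 kcal/mol, four in five of the corrections lie from +16.1 kcal/mol to +19.7 kcal/mol; so a step of no known class is estimated by its electronic reaction energy plus 18.1 kcal/mol, with 2.0 kcal/mol as the margin. That margin comes from the classes counted, most of them cycloadditions, and does not hold for every class: many steps that join two molecules add only about 15 kcal/mol. The 121 steps counted for this class have their median correction at +16.6 kcal/mol, and four in five of the corrections lie between +15.6 kcal/mol and +19.0 kcal/mol; this step lies inside that range. For a further step of the class: add 16.6 kcal/mol to its electronic reaction energy to obtain the one in free energy; margin 2.4 kcal/mol, that range's farthest reach from its median; a margin here is on the correction alone, not on the reaction energy's own accuracy. For this step the count of molecules alone leads to -46.6 kcal/mol, the calculation to -48.1 kcal/mol: a gap of 1.5 kcal/mol, inside the count's margin of 2.0 kcal/mol. The class's rule on this step: -64.7 kcal/mol plus 16.6 kcal/mol gives -48.1 kcal/mol, which is the computed value to the tenth; on this step the class's rule is the closer of the two.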